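In the drawn structure of `CCC[CH2:2][C:4](=O)[N:5]=[N+:3]=[N-:7]`, a butyl chain is bonded through its methylene end, C2, to the carbonyl carbon C4. C4 also bears the carbonyl oxygen and the azide nitrogen N5. N5 is bonded to N3, which carries the formal positive charge, and N3 is bonded to the terminal N7, which carries the formal negative charge.

The product side, `CCC[CH2:2][N:5]=[C:4]=O` and `[N:3]#[N:7]`, shows what must change. The alkyl chain ends on nitrogen: C2-N5 forms and C2-C4 breaks. N5-N3 breaks in the same step, and N3 and N7 leave as dinitrogen. C4-N5 rises to a double bond, and N3-N7 to a triple bond.

The saddle point of this step and the minima on both sides were optimised at B3LYP-D3(BJ)/def2-SVP. Each other level discussed here is a single point on those structures. What does each of these levels do to the barrier? How high is the barrier at each one? And what reaction energy does each assign to the step?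

The level is B3LYP-D3(BJ)/def2-SVP in the gas phase and the energies are given in electronic energy, unless something else is named; a barrier is counted from the reactant at its lowest located minimum.

Consider the shifts in turn. The first level to take has the same functional as the geometry's own level and a different basis set: in electronic energy in the gas phase, the change from B3LYP-D3(BJ)/def2-SVP to B3LYP-D3(BJ)/6-31G(d)//B3LYP-D3(BJ)/def2-SVP lowers the barrier, counted from the reactant at its lowest located minimum, by 5.0 kcal/mol. Next comes a level with another functional and another basis set: in electronic energy in the gas phase, the change from B3LYP-D3(BJ)/def2-SVP to ωB97X-D/6-311+G(d,p)//B3LYP-D3(BJ)/def2-SVP lowers the barrier, counted from the reactant at its lowest located minimum, by 4.6 kcal/mol. The third level has a functional and a basis set of its own: in electronic energy in the gas phase, the change from B3LYP-D3(BJ)/def2-SVP to ωB97M-V/def2-TZVP//B3LYP-D3(BJ)/def2-SVP lowers the barrier, counted from the reactant at its lowest located minimum, by 8.7 kcal/mol.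

Now the barriers themselves, beginning at the level of the geometry. For the saddle point of this step, the calculation finds a 36.5 kcal/mol barrier in electronic energy above the reactant at its lowest located minimum at B3LYP-D3(BJ)/def2-SVP in the gas phase. The single point with the other basis set gives a 31.5 kcal/mol barrier in electronic energy above the reactant at its lowest located minimum at B3LYP-D3(BJ)/6-31G(d)//B3LYP-D3(BJ)/def2-SVP in the gas phase. The second single point comes to a 31.9 kcal/mol barrier in electronic energy above the reactant at its lowest located minimum at ωB97X-D/6-311+G(d,p)//B3LYP-D3(BJ)/def2-SVP in the gas phase. The third stands at a 27.8 kcal/mol barrier in electronic energy above the reactant at its lowest located minimum at ωB97M-V/def2-TZVP//B3LYP-D3(BJ)/def2-SVP in the gas phase.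

The reaction energy is a separate question, and it compares the starting azide with the two departing products. At the level of the geometry, the step has a -43.2 kcal/mol reaction energy in electronic energy between the separate, relaxed molecules of the two sides at B3LYP-D3(BJ)/def2-SVP in the gas phase. The same pair of sides shows a -44.0 kcal/mol reaction energy in electronic energy between the separate, relaxed molecules of the two sides at B3LYP-D3(BJ)/6-31G(d)//B3LYP-D3(BJ)/def2-SVP in the gas phase. The second single point yields a -50.1 kcal/mol reaction energy in electronic energy between the separate, relaxed molecules of the two sides at ωB97X-D/6-311+G(d,p)//B3LYP-D3(BJ)/def2-SVP in the gas phase. The third yields a -51.8 kcal/mol reaction energy in electronic energy between the separate, relaxed molecules of the two sides at ωB97M-V/def2-TZVP//B3LYP-D3(BJ)/def2-SVP in the gas phase.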